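When one group on an aldehyde carbon is exchanged for another, which of the two new ring bonds registers the exchange at the transition state? The case under discussion joins a fluorinated diene to an aldehyde, drawn for the difluoromethyl member as `C[C:5](=[CH2:1])[C:8](F)=[CH2:3].FC(F)[CH:9]=[O:7]>>C[C:5]1=[C:8](F)[CH2:3][C@@H:9](C(F)F)[O:7][CH2:1]1`. The oxazol-2-yl member uses the aldehyde `[O:7]=[CH:9]c1ncco1` in place of `[O:7]=[CH:9]C(F)F`, while the diene `[CH2:1]=[C:5](C)[C:8](=[CH2:3])F`, with its fluorine on C8 and its methyl group on C5, is common to both. Two bonds form, C3-C9 and C1-O7, and they close a ring of six atoms. C9-O7, C1-C5 and C3-C8 each drop to a single bond, and C8-C5 rises to a double bond.

The exchanged group stands on C9 itself, an atom that gains a bond, and O7, the atom that gains the other new bond, is its direct neighbour. Three questions are open. How high is the barrier in each member? How far has C3-C9, at the changed carbon, come in each? And how far has C1-O7, one atom along, come?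

Energies are given in electronic energy at ωB97M-V/def2-TZVP//B3LYP-D3(BJ)/def2-SVP in the gas phase and a barrier is counted from the separated molecules, unless something else is named. The members are compared by their exo transition states, and the endo ones are left out. For the barrier, going from the difluoromethyl member to the oxazol-2-yl member raises the barrier in electronic energy above the separated molecules at ωB97M-V/def2-TZVP//B3LYP-D3(BJ)/def2-SVP in the gas phase by 5.3 kcal/mol, from 18.8 kcal/mol to 24.1 kcal/mol.

The two transition states can now be examined bond by bond, and bond orders are Wiberg bond orders in the IAO basis, at B3LYP-D3(BJ)/def2-SVP. At the changed carbon, the share of its change in bond order that C3-C9 has made at the transition state of the difluoromethyl member, 48%, is larger than that at the transition state of the oxazol-2-yl member, 42%. At its neighbour O7, the share of its change in bond order that C1-O7 has made at the transition state of the oxazol-2-yl member, 42%, is larger than that at the transition state of the difluoromethyl member, 31%. Over the two forming bonds, the mean share of their change in bond order that the two forming bonds have made at the transition state of the difluoromethyl member, 39%, and that at the transition state of the oxazol-2-yl member, 42%, are about the same.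

Each member's two bonds can also be set side by side within its own transition state. For the first member, at the transition state of the difluoromethyl member, C3-C9 is further along than C1-O7. For the second, C1-O7 and C3-C9 are about equally far along at the transition state of the oxazol-2-yl member. How evenly do the bonds change? The synchronicity at the transition state of the oxazol-2-yl member, 1.00, is larger than that at the transition state of the difluoromethyl member, 0.78. And where on the path does each transition state stand? In the calculation, the transition state of the difluoromethyl member is early, and the transition state of the oxazol-2-yl member is central.

Where does the step end? The reaction energy in electronic energy between the separate, relaxed molecules of the two sides at ωB97M-V/def2-TZVP//B3LYP-D3(BJ)/def2-SVP in the gas phase for the oxazol-2-yl member, -28.5 kcal/mol, is higher than that for the difluoromethyl member, -34.1 kcal/mol. Another pair of barriers comes from the level used for the geometries, where the barrier in electronic energy above the separated molecules at B3LYP-D3(BJ)/def2-SVP in the gas phase for the oxazol-2-yl member, 18.4 kcal/mol, is higher than that for the difluoromethyl member, 11.9 kcal/mol.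

Does the barrier go along with the share of change made by C1-O7?

In this pair the lower barrier in electronic energy above the separated molecules at ωB97M-V/def2-TZVP//B3LYP-D3(BJ)/def2-SVP in the gas phase goes with the smaller share of its change in bond order that C1-O7 has made at the transition state.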